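`[CH2:5]=[CH:3][CH:9]=[CH2:1].C1CC1[CH:4]=[O:6]>>C1CC1[C@@H:4]1[CH2:5][CH:3]=[CH:9][CH2:1][O:6]1`

`F/[CH:1]=[CH:9]/[CH:3]=[CH2:5].C1CC1[CH:4]=[O:6]>>F[C@@H:1]1[CH:9]=[CH:3][CH2:5][C@H:4](C2CC2)[O:6]1`

The two reactions drawn here belong to one class: read from left to right, each is a hetero-Diels-Alder reaction of a diene with a heterodienophile.

Both reactions share one heterodienophile, cyclopropanecarbaldehyde, `[O:6]=[CH:4]C1CC1`, in which the carbonyl carbon C4 carries a cyclopropyl ring and is double-bonded to O6. The cyclopropyl ring lies outside the reacting atoms and passes unchanged into the product. In the hydrogen member the diene is butadiene, `[CH2:5]=[CH:3][CH:9]=[CH2:1]`, a chain of four carbons running C5, C3, C9, C1, with its double bonds at C5-C3 and C9-C1. The fluoro member has the same chain in `[CH2:5]=[CH:3]/[CH:9]=[CH:1]/F`. In both members C5-C4 forms and C1-O6 forms. C5-C3, C9-C1 and C4-O6 each drop to a single bond, and C3-C9 rises to a double bond. No bond breaks. The one group that differs is the one on C1: a hydrogen atom in the hydrogen member, a fluorine atom in the fluoro member. C1 is itself a reacting atom, a terminal carbon of the diene that gains the bond to O6. The hydrogen member gives `[CH:9]1=[CH:3][CH2:5][C@@H:4](C2CC2)[O:6][CH2:1]1`, a six-membered ring of five carbons and O6, with the cyclopropyl ring on C4. The fluoro member gives `F[C@@H:1]1[CH:9]=[CH:3][CH2:5][C@H:4](C2CC2)[O:6]1`, the same ring with fluorine on C1, the ring carbon bonded to O6.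

Electronic energy and the gas phase hold for every barrier here; both levels are asked on one set of geometries, optimised at B3LYP-D3(BJ)/def2-SVP; either member's barrier starts from the separated molecules; a gap is called only where it is larger than 1.0 kcal/mol. The hydrogen member comes to a barrier of 24.4 kcal/mol at B3LYP-D3(BJ)/def2-SVP, the fluoro member to one of 20.9 kcal/mol; the gap is 3.5 kcal/mol, and the lower barrier is the fluoro member's. The hydrogen member's barrier stands at 27.5 kcal/mol and the fluoro member's at 24.3 kcal/mol at B3LYP-D3(BJ)/def2-TZVP, a gap of 3.2 kcal/mol with the fluoro member as the lower. With the change of level the hydrogen member's barrier moves by +3.1 kcal/mol and the fluoro member's by +3.4 kcal/mol; with its sign, as the fluoro member's barrier less the hydrogen member's, the gap reads -3.5 kcal/mol and then -3.2 kcal/mol: a move of 0.3 kcal/mol. Across 509 counted pairs of 516 reactions in this class, the sizes of the moves have these medians: 3.8 kcal/mol for a barrier, 0.3 kcal/mol for a gap; for eight of ten gaps the move is 0.9 kcal/mol or less; of the 357 pairs whose gap is called at B3LYP-D3(BJ)/def2-SVP, the order is kept at B3LYP-D3(BJ)/def2-TZVP by 334, turned round by 1 and too close to call for 22; this pair is one of those counted. Turning to a further pair of the class, the gap at B3LYP-D3(BJ)/def2-SVP carries over to B3LYP-D3(BJ)/def2-TZVP as it is, within 0.9 kcal/mol in eight cases of ten; a barrier by itself moves by 3.8 kcal/mol in the median, at least twice as far as a gap (0.3 kcal/mol); how true either level is lies outside these numbers. Worked on this pair: a move of 0.3 kcal/mol, within the 0.9 kcal/mol that eight of ten keep; the order of the two holds, with the fluoro member the lower at B3LYP-D3(BJ)/def2-SVP as at B3LYP-D3(BJ)/def2-TZVP.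

How often such an estimate holds was counted on some computed cases of the class; for further cases it may hold less often.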